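Let us put the reaction on the board. `[CH:5]#[N+:3][S-:4].C[C:7](C)=[CH:2]c1cccc(F)c1>>C[C:7]1(C)[S:4][N:3]=[CH:5][C@@H:2]1c1cccc(F)c1` On the left stand two partners. In the smaller one, C5 bears a single hydrogen and is tied to N3 by a triple bond. N3 stands between C5 and S4, with a formal positive charge on N3 and a formal negative charge on S4. The other partner is an alkene, with C2 and C7 as the carbons of its double bond. Two methyl groups sit on C7. C2 carries one hydrogen and a phenyl ring with a fluorine at a meta position.

Now we compare the two sides. The ends of the three-atom chain are C5 and S4, and each of them picks up one alkene carbon: C5 goes to C2, and S4 goes to C7. Two bonds form, C5-C2 and S4-C7. C2-C7 drops to a single bond. C5-N3 is drawn triple on the left and double on the right. The right side shows a five-membered ring with sulfur and nitrogen side by side. C7 is now a ring carbon with two methyl groups, and C2 is a ring carbon with the fluorinated phenyl ring and one hydrogen.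

The step drawn here, read from left to right, is a 1,3-dipolar cycloaddition of a nitrile sulfide to an alkene.

The path has a single stage.

Two conventions go up in the corner of the board. The level is B3LYP-D3(BJ)/def2-SVP in the gas phase and the energies are given in electronic energy, unless something else is named; a barrier is counted from the complex of the two partners. By bond order is meant the Wiberg bond order in the IAO basis.

We now walk the path from the reactant end. Our eyes stay on C5 and C2, and on S4 and C7: at 2% of the stretch of the path in which the bonds change the electronic energy at B3LYP-D3(BJ)/def2-SVP in the gas phase is 8.3 kcal/mol above the complex of the two partners, with C5-C2 at 2.58 Å (bond order 0.06), S4-C7 at 3.05 Å (0.05).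

Where does the transition state lie? The transition state comes at 27% of the stretch of the path in which the bonds change.

And how high does that saddle point stand? We have a barrier of 13.0 kcal/mol in electronic energy above the complex of the two partners at B3LYP-D3(BJ)/def2-SVP in the gas phase. Beside it stands a barrier of 16.2 kcal/mol in electronic energy above the complex of the two partners at ωB97M-V/def2-TZVP//B3LYP-D3(BJ)/def2-SVP in the gas phase.

How far have the bond changes come at that saddle point? Judged by how far the bond changes have come at the transition state, 27% on average (under 40% early, over 60% late), the transition state is early; the per cent of the stretch says where it lies on the way, which is another measure.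

We look again at C5 and C2, and at S4 and C7: at 50% of the stretch of the path in which the bonds change the electronic energy at B3LYP-D3(BJ)/def2-SVP in the gas phase is 4.7 kcal/mol above the complex of the two partners, with C5-C2 at 1.85 Å (bond order 0.69), S4-C7 at 2.70 Å (0.50). At 50% of that stretch the path is not yet at its end: the energy there lies 40.9 kcal/mol above the minimum at the product end of the path. For the step as drawn we have a reaction energy in electronic energy between the minima at the two ends of the path at B3LYP-D3(BJ)/def2-SVP in the gas phase that comes to -36.2 kcal/mol. B3LYP-D3(BJ)/def2-SVP puts this step's reaction energy too high: on the same geometries ωB97M-V/def2-TZVP gives -45.4 kcal/mol.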